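At the reactant end of the path stand two molecules, `O=C1CC[N+:2](=[CH2:5])[N-:3]1` and `C[C:4]#[C:6]c1ccccc1F`, and the step as drawn is `O=C1CC[N+:2](=[CH2:5])[N-:3]1.C[C:4]#[C:6]c1ccccc1F>>C[C:4]1=[C:6](c2ccccc2F)[CH2:5][N:2]2CCC(=O)[N:3]21`.

As drawn, from left to right, this step is a 1,3-dipolar cycloaddition of an azomethine imine to an alkyne.

The first molecule is built on a five-membered ring that holds two neighbouring nitrogens, two methylene groups and a carbonyl carbon. N2 bears the positive formal charge and a double bond to the methylene carbon C5, which stands outside the ring. N3 bears the negative formal charge, and its ring neighbours are N2 and the carbonyl carbon.

The second molecule is an alkyne. C4 bears a methyl group, C6 bears a phenyl ring with a fluorine on the ring carbon next to the point of attachment, and the two are joined by a triple bond. C4 and C6 carry no hydrogen on either side of the arrow.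

Comparing the two sides of the arrow, two bonds form: C5-C6 joins the methylene carbon to the alkyne carbon that bears the phenyl ring, and N3-C4 joins the negatively charged nitrogen to the alkyne carbon that bears the methyl group. C5-N2 drops to a single bond, and C6-C4 stands as a double bond on the product side. C5, C6, C4, N3 and N2 then make up a new ring, which shares N2 and N3 with the old one. The formal charges on N2 and N3 are gone on the product side. The fluorophenyl ring, the methyl group and the carbonyl group appear unchanged on both sides.

The rest needs numbers from the calculation. What follows is electronic energy at B3LYP-D3(BJ)/def2-SVP in the gas phase, with each barrier counted from the complex of the two partners, wherever nothing else is named. Bond orders are Wiberg bond orders in the IAO basis and charges are IAO charges.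

Where on the path does the transition state lie? The transition state is reached at 37% of the stretch of the path in which the bonds change.

How high does that transition state stand? The climb comes out as a barrier that comes to 15.6 kcal/mol above the complex of the two partners, in electronic energy at B3LYP-D3(BJ)/def2-SVP in the gas phase. Beside it stands a barrier that comes to 17.8 kcal/mol above the complex of the two partners, in electronic energy at ωB97M-V/def2-TZVP//B3LYP-D3(BJ)/def2-SVP in the gas phase.

How far have the two forming bonds come at the transition state? The two forming bonds have made 29% of their change in bond order at the transition state, on average: by that measure (under 40% early, over 60% late) it is early; where it lies on the way, in per cent of the stretch, is another measure. The path runs in one stage.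

What lengths and bond orders do C5-C6 and N3-C4 have on the product side of the transition state? The point at 49% of the stretch of the path in which the bonds change has an electronic energy at B3LYP-D3(BJ)/def2-SVP in the gas phase of 13.3 kcal/mol above the complex of the two partners, with 1.98 Å for C5-C6 (bond order 0.55), 2.16 Å for N3-C4 (0.40).

The atoms to look at next are again C5, C6, N3 and C4. The point at 98% of that stretch has an energy of -28.5 kcal/mol, with 1.54 Å for C5-C6 (bond order 0.97), 1.50 Å for N3-C4 (0.99).

The point at 98% of that stretch is not the path's end: its energy stands 20.6 kcal/mol above the minimum at the product end of the path. The calculation gives a -49.1 kcal/mol reaction energy between the minima at the two ends of the path, in electronic energy at B3LYP-D3(BJ)/def2-SVP in the gas phase.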